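Problem. Take the rearrangement `C/[C:9](=[O+]/[CH-:3]C)[C@@H:2](N)[CH3:8]>>C/[C:9](O[CH:3](C)[CH3:8])=[CH:2]\N`, in which a methyl group changes its carbon partner inside one molecule. How high is the barrier, and what are the lengths of the breaking and the forming carbon-carbon bond at the transition state? For the convention of the answer, the level is B3LYP-D3/TZVP in the gas phase and the energies are given in electronic energy, unless something else is named; a barrier is counted from the reactant as the data set optimised it on its own. The RGD1 data set reports no path followed from this saddle point at a DFT level; it assigned the saddle point to this reaction with a trained classifier; the energies, at B3LYP-D3/TZVP, are the set's own, and the bond orders and charges are ours, at B3LYP-D3(BJ)/def2-SVP on the set's geometries. The data set lists this step in the opposite direction: the side told here as the reactant is the one that it lists as the product, and the barrier told here is counted from the data set's own energies of the saddle point and of that side.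

Solution. Read the reactant `C/[C:9](=[O+]/[CH-:3]C)[C@@H:2](N)[CH3:8]` as drawn. The oxygen carries a formal positive charge and is double-bonded to C9. On its other side the oxygen holds C3, a carbon with one hydrogen, one methyl group and a formal negative charge. C9 also bears a methyl group and C2, and C2 holds an amino group, a hydrogen and the methyl carbon C8.

Now read the product `C/[C:9](O[CH:3](C)[CH3:8])=[CH:2]\N`. The formal charges are gone. C3 has become the middle carbon of an isopropyl group on a neutral ether oxygen, and one of its two methyl groups is C8. C2 has kept its amino group and its hydrogen.

Setting the two drawings side by side gives the list of changes. C8-C2 breaks. C3-C8 forms. C9-C2 rises to a double bond, and the double bond between C9 and the oxygen is drawn single in the product. The methyl group is handed from C2 to C3.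

What kind of transition state does this ask for? Count the atoms that tie the two ends to each other: C8, C2, C9, the oxygen and C3. The reacting atoms form a ring of five atoms, with the methyl carbon held between its old partner and its new one.

How long are the two bonds to C8 at the saddle point? The calculation gives C8-C2 at 2.09 Å and C3-C8 at 2.40 Å at the transition state.

How much bonding does the methyl carbon keep on each side, and what has the neighbouring bond become? For what these terms mean, the bond orders are of Wiberg's kind, in the IAO basis and the charges are IAO charges, at B3LYP-D3(BJ)/def2-SVP on the data set's geometries. The calculation gives C8-C2 with a bond order of 0.50 at the transition state and C3-C8 with a bond order of 0.38. Beside them it finds C9-C2 with a bond order of 1.32.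

Where does the saddle point stand between the two sides? On the shares of change, the two forming and breaking bonds have made 43% of their change in bond order on average, and C8-C2 has made 49% of its change in bond order, while C3-C8 has made 36% of its change in bond order. The calculation's verdict is that this is a central transition state.

Does the methyl carbon carry charge while it sits between two carbons? The calculation puts -0.48 e on C8 at the transition state, with -0.03 e on C3 and -0.03 e on C2.

What does the removal of the two formal charges give in energy? The calculation finds a -50.1 kcal/mol reaction energy in electronic energy at B3LYP-D3/TZVP in the gas phase (between the molecules of the two sides, each as the data set optimised it on its own).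

How high is the climb to the five-atom ring? The calculation gives a barrier in electronic energy at B3LYP-D3/TZVP in the gas phase (above the reactant as the data set optimised it on its own) that comes to 34.2 kcal/mol.

And the way back, from the enol ether to the charged reactant? For that direction the calculation gives an 84.4 kcal/mol reverse barrier in electronic energy at B3LYP-D3/TZVP in the gas phase (above the product as the data set optimised it on its own).

In short: a barrier of 34.2 kcal/mol in electronic energy at B3LYP-D3/TZVP in the gas phase (above the reactant as the data set optimised it on its own); C8-C2 at 2.09 Å and C3-C8 at 2.40 Å at the transition state.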